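Start with the groups on the reacting atoms, and read them off this drawing: `C1C[C:7](=[O+:2][O-:1])C1.COC(=O)C1([SH:3])CC1>>COC(=O)C1([S:3][C:7]2([O:2][OH:1])CCC2)CC1`. As drawn, from left to right, this step is an addition of the S-H bond of a single thiol molecule across a carbonyl oxide, computed in the gas phase.

What is on the left? One molecule is a carbonyl oxide built on a four-membered carbon ring. Its C7 is a ring carbon with two methylene neighbours and a double bond to O2. O2 carries the formal positive charge and is singly bonded to O1, which carries the formal negative charge. The other molecule is a methyl ester of a three-membered carbon ring. One ring carbon bears both the ester group and S3, and S3 holds H3. That carbon carries no hydrogen; its neighbours are two ring methylene groups, the ester carbonyl carbon and S3.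

What does the right side show? You have one molecule, with S3 between the ester-bearing carbon and C7. Which bonds are new? C7-S3 forms, and O1-H3 forms. Which bond is gone? S3-H3 breaks: H3 passes from S3 to O1. C7-O2 drops to a single bond, and both formal charges are gone. C7 now carries S3 and O2, and O2 and O1 with H3 make up a hydroperoxy group.

By reaction energy is meant the difference between the separate, relaxed molecules of the two sides; electronic energies in the gas phase are used throughout; the geometries come from B3LYP-D3(BJ)/def2-SVP and stay the same at both levels. From B3LYP-D3(BJ)/def2-SVP to B3LYP-D3(BJ)/def2-TZVP this step's reaction energy goes from -53.8 kcal/mol to -46.7 kcal/mol: a shift of +7.1 kcal/mol. Within the class, over 92 counted steps, the median shift is +6.0 kcal/mol, with eight of ten between +5.2 kcal/mol and +7.4 kcal/mol; among those counted, this step lies inside that span. On a further step of the class, its reaction energy at B3LYP-D3(BJ)/def2-SVP plus 6.0 kcal/mol stands for the one at B3LYP-D3(BJ)/def2-TZVP, with a margin of 1.4 kcal/mol, that span's farthest reach from its median; such a margin covers the move from one level to the other and says nothing of the error left at the second. Worked on this step, -53.8 kcal/mol plus 6.0 kcal/mol makes -47.8 kcal/mol; the calculation at B3LYP-D3(BJ)/def2-TZVP has -46.7 kcal/mol; the two values lie 1.1 kcal/mol apart, inside the margin; without the median shift the two values lie 7.1 kcal/mol apart.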